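In `C=C[N:1]=[N+:3]=[N-:6].CN(C)[CH:8]=[CH2:9]>>C=C[N:1]1[N:3]=[N:6][C@H:8](N(C)C)[CH2:9]1` two bonds have to be made, N1-C9 and N6-C8, and no bond has to be broken outright. The step drawn here, read from left to right, is a 1,3-dipolar cycloaddition of an azide to an alkene.

The azide, `C=C[N:1]=[N+:3]=[N-:6]`, is a chain of three nitrogen atoms, N1, N3 and N6, with a vinyl group on N1. As drawn, N3 carries the positive formal charge and N6 the negative one, and N1 and N6 stand at the two ends of the chain. N6 bears no substituent. The alkene, `[CH2:9]=[CH:8]N(C)C`, has two carbons joined by a double bond: C8 bears one hydrogen and a dimethylamino group, attached through the nitrogen of that group, and C9 is a methylene end with two hydrogens and no other substituent.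

Read across the arrow, the two ends of the azide meet the two ends of the alkene in one particular sense. N1, the nitrogen with the vinyl group, becomes bound to the methylene carbon C9, and N6, the unsubstituted end, becomes bound to C8, the carbon with the dimethylamino group. N1-N3 drops to a single bond, and C9-C8 drops to a single bond. N3 and N6 are joined by a double bond in both drawings, and the formal charges of the azide are gone in the product, `C=C[N:1]1[CH2:9][C@@H:8](N(C)C)[N:6]=[N:3]1`. That product closes a ring through N1, N3, N6, C8 and C9. In it, N1 keeps the vinyl group, C9 is a methylene group of the ring, and C8 keeps its hydrogen and the dimethylamino group and is now a stereocentre, drawn in one configuration. The carbon-carbon double bond of the vinyl group is drawn unchanged, and no hydrogen moves between atoms.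

Each new bond joins a nitrogen to a carbon, and each reacting end carries something different: N1 a vinyl group, N6 no substituent, C8 a dimethylamino group, C9 only hydrogens. At the saddle point the reacting atoms form a ring of five atoms.

A bond's progress is the share made of its change in Wiberg bond order from end to end of the path; the energies, electronic, in the gas phase, at B3LYP-D3(BJ)/def2-SVP, count from the complex of the two partners. The barrier comes to 21.3 kcal/mol, the reaction energy to -18.4 kcal/mol. The saddle point in numbers: N1-C9 2.07 Å (bond order 0.38) and N6-C8 2.23 Å (bond order 0.31). The 434 steps of its class, computed alike, have a median of 35% for how far the two forming bonds have come at the saddle point, and eight of ten lie between 26% and 39%; here it is 36% on the mean: this step lies inside that span. Cut in two at their median reaction energy, -21.0 kcal/mol, these steps part so: the more downhill half has its saddle points at a median of 34%, the other half at 37%: in this class the bonds have come less far at the saddle points of the more downhill steps; this step is of the less downhill half. Its class beside two others computed alike, in the order of their median reaction energies; each gives that median and the median of how far the bonds have come at the saddle points: a Curtius rearrangement, 165 steps: -47.7 kcal/mol, 35%; this step's class, 434 steps: -21.0 kcal/mol, 35%; a [2+2] cycloreversion of a beta-lactam to an alkene and an isocyanate, 34 steps: +13.8 kcal/mol, 66%. Eight of ten or more of the steps of this step's class keep within 9 points of its median; allow for as much on a next step of the class; less far the more downhill that next step is. At the more reliable ωB97M-V/def2-TZVP the median reaction energy for the Curtius rearrangement would be about -56 kcal/mol in place of -47.7 kcal/mol.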